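`CC[C:1]1(CC)[CH:8]=[CH:7][CH:10]=[CH:3][CH2:2][S:4]1(=O)=O`

C1 carries two ethyl groups and is bonded to S4 and to C8. S4 carries two oxygens, and its other carbon neighbour, C2, is a methylene next to C3. The ring holds seven atoms and two double bonds. The reaction as drawn is `CC[C:1]1(CC)[CH:8]=[CH:7][CH:10]=[CH:3][CH2:2][S:4]1(=O)=O>>CC[C:1](CC)=[CH:8]/[CH:7]=[CH:10]\[CH:3]=[CH2:2].O=[S:4]=O`. The step drawn here, read from left to right, is a cheletropic loss of sulfur dioxide from a 2,7-dihydrothiepine 1,1-dioxide to a hexa-1,3,5-triene whose middle double bond is cis along the chain. C1-S4 and C2-S4 break. C1-C8, C7-C10 and C3-C2 each rise to a double bond, and C8-C7 and C10-C3 each drop to a single bond.

The forecaster reasoned that the release of sulfur dioxide and the gain of conjugation would ease the climb. From the structures one would expect the two reacting carbons to differ. The forecaster reasoned that a bond to the quaternary C1 would be weaker than the one to the methylene C2. It reasoned that the two ethyl groups would also support partial positive or radical character on C1. C1-S4 was therefore expected to stretch ahead of C2-S4, which should stretch mainly past the saddle point. The forecaster judged the transition state to be central, since the triene would need substantial bond stretching before it could flatten. The forecaster pictured the descent in two phases: rupture of C1-S4 would come first, then the departure of sulfur dioxide from C2 would complete the step.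

The bond orders are of Wiberg's kind, in the IAO basis and the charges are IAO charges. Barriers are counted from the minimum at the reactant end of the path; unless something else is named they are given in electronic energy, in the gas phase, at B3LYP-D3(BJ)/def2-SVP. Where on the path does the transition state lie? The transition state comes at 52% of the stretch of the path in which the bonds change. The bonds to watch next are C1-S4 and C2-S4. 51% into the stretch of the path in which the bonds change, the electronic energy at B3LYP-D3(BJ)/def2-SVP in the gas phase stands at 16.2 kcal/mol above the minimum at the reactant end of the path; C1-S4 is 2.35 Å long (bond order 0.29), C2-S4 is 2.35 Å long (0.30).

The calculation places at the saddle point a barrier in electronic energy above the minimum at the reactant end of the path at ωB97M-V/def2-TZVP//B3LYP-D3(BJ)/def2-SVP in the gas phase that comes to 31.9 kcal/mol. The path itself carries a barrier in electronic energy above the minimum at the reactant end of the path at B3LYP-D3(BJ)/def2-SVP in the gas phase that comes to 16.3 kcal/mol. The blind forecast of 27.0 kcal/mol for the barrier in electronic energy above the minimum at the reactant end of the path at B3LYP-D3(BJ)/def2-SVP in the gas phase lies 10.7 kcal/mol over the calculated value. Turning to the position of the transition state, the blind forecast that the transition state would be central does not hold: the two breaking bonds have made 62% of their change in bond order at the transition state, on average: by that measure (under 40% early, over 60% late) it is late; where it lies on the way, in per cent of the stretch, is another measure.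

C1-S4 is half changed at 44% of the stretch of the path in which the bonds change; C2-S4 is half changed at 44% of that stretch. That is before the transition state, so by this measure the guess that C2-S4 would stretch mainly past the saddle point does not hold. For the sequence of the two breaking bonds, the blind forecast that C1-S4 would change before C2-S4 along the path stays open: the calculation does not settle it.

C1-S4 and C2-S4 are the bonds to read once more. 97% into the stretch of the path in which the bonds change, the electronic energy at B3LYP-D3(BJ)/def2-SVP in the gas phase stands at 10.6 kcal/mol above the minimum at the reactant end of the path; C1-S4 is 2.70 Å long (bond order 0.07), C2-S4 is 2.76 Å long (0.06). The point at 97% of that stretch is not the path's end: its energy stands 3.5 kcal/mol above the minimum at the product end of the path. The step shows a reaction energy of 7.1 kcal/mol in electronic energy between the minima at the two ends of the path at B3LYP-D3(BJ)/def2-SVP in the gas phase. The blind forecast that the path would run in two stages does not hold: the path runs in one stage. This step's reaction energy is better taken from ωB97M-V/def2-TZVP, which on the same geometries gives +16.2 kcal/mol.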